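Student: When the substrate meets the phthalimide oxyl, which bonds change, and how high does the barrier lie?

Tutor: Begin with the drawn structures: `[C@H]1([C@H:2]([C@H]2[C@@]([C@@H](O)CC=C(C)C)(C)OC[C@]2(O)CC1)OC)OC(/C=C/[C@@H]1[C@H](O1)C)=O.c1cccc2C([N:4](C(c12)=O)[O:1])=O>>C1O[C@]([C@@H]2[C:2](OC)[C@@H](OC(/C=C/[C@@H]3[C@@H](C)O3)=O)CC[C@@]12O)([C@@H](O)CC=C(C)C)C.[N:4]1([OH:1])C(c2ccccc2C1=O)=O`. C2 is the ring carbon that carries the methoxy group and H2. O1 is the oxygen on N4 of the phthalimide oxyl. On the right, the former H2 sits on O1, so the C2-H2 bond breaks and the H2-O1 bond forms. The reaction is a hydrogen atom transfer to the phthalimide N-oxyl radical.

Before any numbers, let us follow someone who reasoned from the drawings alone. The forecaster was shown the structures, the changing bonds, the method and what was asked, and no number. The forecaster reasoned that the oxygen lone pair at C2 would stabilise the developing radical. It reasoned that polar charge transfer into O1 would lower the barrier. The forecaster expected two features to work against this. The ester oxygen on one neighbour of C2 should reduce the hydridic character of H2. The ring-fusion carbon on the other side should limit access for the radical. The forecaster judged the new oxygen-hydrogen bond to be slightly weaker than the alpha-alkoxy carbon-hydrogen bond. It pictured a slightly late transition state with H2 a little past the midpoint. The forecaster thought that the noncovalent binding of the two molecules would raise the barrier. It expected the lost zero-point energy of the stretch to lower the barrier and the entropy change to be small.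

Now to the calculation. The measure is gas-phase free energy (low modes after Grimme, at 298 K and 1 atm), from the complex of the two partners. The origin of both geometries and energies is OrbMol v2 (a neural network potential). The potential was fitted to ωB97M-V/def2-TZVPD. A small network taught on similar steps at the potential's target DFT level corrected each electronic energy.

Take the carbon-hydrogen bond at C2, which shows C2-H2 of length 1.09 Å at the path's start and a C2-H2 distance of 1.30 Å at the transition state. The forecast of 1.30 Å for C2-H2 came out right to the printed digit.

On the other side of H2, the new oxygen-hydrogen bond has H2-O1 at 0.99 Å at the path's end and an H2-O1 distance of 1.27 Å in the transition state. The guess of 1.21 Å for H2-O1 turned out 0.06 Å too short.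

Within the oxyl, the calculation yields N4-O1 of length 1.25 Å at the start of the path, an N4-O1 distance of 1.32 Å at the transition state and an N4-O1 distance of 1.36 Å at the path's end.

Turning to the energies, the two sides have a reaction energy that comes to 8.5 kcal/mol from start to end of the path, the products staying together as one complex. The step itself has a barrier of 17.9 kcal/mol. The blind forecast of 15.0 kcal/mol for the barrier turned out 2.9 kcal/mol too low. One conformer and arrangement of the partners was followed, and a lower one may exist. Not drawn is a hydrogen bond at the end, from the former H2 to a hydroxyl oxygen (four bonds from C2). Not drawn is a hydrogen bond at the saddle point and at the end, from a hydroxyl hydrogen that stays on its atom to a carbonyl oxygen (two bonds from N4). The thermal terms stem from the uncorrected potential.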